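What bonds change in this step, between which atoms, and what does its barrier come to?

As drawn, `CC(=O)[C:7]#[N+:1][O-:4].CO/[CH:3]=[CH:9]/C#N>>CO[C@@H:3]1[C:7](C(C)=O)=[N:1][O:4][C@H:9]1C#N` has an acetyl group on C7 of the one molecule, and a methoxy group on C3 and a cyano group on C9 of the other. As drawn, from left to right, this step is a 1,3-dipolar cycloaddition of a nitrile oxide to an alkene.

The nitrile oxide `CC(=O)[C:7]#[N+:1][O-:4]` has three reacting atoms in a row: C7, joined to N1 by a triple bond, then N1, then O4. N1 carries a formal positive charge and O4 a formal negative charge. C7 has one further neighbour, the carbonyl carbon of the acetyl group, and bears no hydrogen. The alkene `CO/[CH:3]=[CH:9]/C#N` has two reacting atoms, C3 and C9, joined by a double bond with E geometry as drawn. The methoxy group and the cyano group stand on opposite sides of that double bond. Each of C3 and C9 bears one hydrogen. The oxygen of the methoxy group is attached directly to C3, and the carbon of the cyano group directly to C9.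

Two bonds form: C7-C3, which joins C7 to the carbon bearing the methoxy group, and O4-C9, which joins O4 to the carbon bearing the cyano group. C7-N1, a triple bond in the nitrile oxide, is a double bond in the product. The C3-C9 bond drops to a single bond.

The product `CO[C@@H:3]1[C:7](C(C)=O)=[N:1][O:4][C@H:9]1C#N` has a new five-membered ring of C3, C7, N1, O4 and C9. In it C7 bears the acetyl group, C3 the methoxy group and a hydrogen, and C9 the cyano group and a hydrogen. The drawing has no formal charges and gives C3 and C9 as stereocentres of defined configuration.

Geometries from B3LYP-D3(BJ)/def2-SVP; on them electronic energies in the gas phase, barriers from the separated molecules. 13.5 kcal/mol at B3LYP-D3(BJ)/def2-SVP, 17.2 kcal/mol at B3LYP-D3(BJ)/def2-TZVP: this step's barrier moves by +3.7 kcal/mol between the two. The 1,453 steps of its class computed alike show +2.9 kcal/mol in the median for that change, eight of ten between +2.1 kcal/mol and +4.0 kcal/mol: this step lies inside that span. The barrier at B3LYP-D3(BJ)/def2-SVP with the class's median added came within 1.1 kcal/mol of the barrier at B3LYP-D3(BJ)/def2-TZVP in eight of ten or more of these steps: allow for as much on a next step of the class. For this step the sum is 16.4 kcal/mol and the barrier at B3LYP-D3(BJ)/def2-TZVP 17.2 kcal/mol: 0.8 kcal/mol apart, within the allowance.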